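`O=[N+]([O-])c1ccc([C:2](=[O:7])[N-:6][N+:8]#[C:4]c2ccccc2)cc1`

A plain phenyl ring stands on C4, and a phenyl ring with a nitro group para to the point of attachment stands on C2, in the reaction as drawn: `O=[N+]([O-])c1ccc([C:2](=[O:7])[N-:6][N+:8]#[C:4]c2ccccc2)cc1>>O=[N+]([O-])c1ccc(-[c:2]2[o:7][c:4](-c3ccccc3)[n:8][n:6]2)cc1`. As drawn, from left to right, this step is a ring closure of an N-acyl nitrile imine to a 1,3,4-oxadiazole.

What is the reactant made of? An open chain of five atoms runs from O7 through C2, N6 and N8 to C4. O7 and C2 form a carbonyl group. C2 carries its substituted phenyl ring and is joined by a single bond to N6. N6 bears no hydrogen and carries a formal negative charge. N8 carries a formal positive charge and is joined to C4 by a triple bond. C4 has the plain phenyl ring as its only other substituent.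

Which atoms have to meet? O7 and C4, the two ends of that chain. C4-O7 is the new bond, and it is the only bond that forms. No bond breaks, and no atom enters or leaves: reactant and product are isomers.

What becomes of the bonds already in the chain? C2-O7 drops to a single bond. N6-C2 rises to a double bond. C4-N8, a triple bond in the reactant, is a double bond in the product as drawn. The bond between the two nitrogens is single on both sides.

What is new in the product? It holds a five-membered ring of two carbons, two nitrogens and one oxygen. O7 now bears two carbons, and N6 and N8 carry no formal charge.

The geometries come from B3LYP-D3(BJ)/def2-SVP; the barriers, electronic energies in the gas phase, count from the reactant at its lowest located minimum. This step's barrier reads 8.7 kcal/mol at M06-2X/def2-TZVP and 5.5 kcal/mol at ωB97M-V/def2-TZVP, a move by -3.2 kcal/mol. That move has a median of -3.3 kcal/mol in its class (49 steps computed alike) and runs from -3.6 kcal/mol to -3.2 kcal/mol in eight of ten: this step lies at the upper edge of that span. For a next step of this class computed alike: add the class's median to the barrier at M06-2X/def2-TZVP and allow for 0.3 kcal/mol: in eight of ten or more of these steps the sum lay that near the barrier at ωB97M-V/def2-TZVP. On this step itself 8.7 kcal/mol with the median added gives 5.4 kcal/mol, 0.1 kcal/mol from the 5.5 kcal/mol at ωB97M-V/def2-TZVP: within that allowance; with nothing added the two barriers lie 3.2 kcal/mol apart; this step is one of the 49 steps counted.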